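`CO[C@H:9]1[C:8](=O)[CH:4]=[C:1]1[N+](=O)[O-]`

The bonds to settle are C8-C9, which has to break, and C8-C4, C1-C9 and C4-C1, which change order in this step: `CO[C@H:9]1[C:8](=O)[CH:4]=[C:1]1[N+](=O)[O-]>>CO/[CH:9]=[C:1](\[N+](=O)[O-])[CH:4]=[C:8]=O`. As drawn, from left to right, this step is an electrocyclic ring opening of a cyclobutenone to a vinylketene.

Start with the reactant. It has a four-membered carbon ring, and going round it the atoms run C9, C8, C4, C1, with the C1-C9 bond closing the ring. C8 is the ring's carbonyl carbon: it holds the ketone oxygen and has single bonds to C9 and C4. C9 is the one saturated ring atom and the stereocentre of the molecule, and it carries a methoxy group and one hydrogen. C4 and C1 share the ring double bond. C4 carries one hydrogen, and C1 carries the nitro group, attached through its nitrogen. The two substituents therefore stand on neighbouring ring atoms, C9 and C1, and the carbonyl carbon is bonded to C9 on the other side.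

Now the changes. C8-C9 breaks, and the ring is open. This is the one bond lost, and no bond forms between atoms that were unbonded. C8-C4 rises to a double bond, C1-C9 rises to a double bond, and C4-C1 drops to a single bond. In the open-chain product, C8 bears just C4 and the oxygen, with a double bond to each, which makes it the ketene carbon. C9 has lost its stereocentre and now bears the methoxy group, its hydrogen and a double bond to C1. C1 keeps the nitro group and links the two new double bonds through C4.

Both barriers count from the reactant at its lowest located minimum, at B3LYP-D3(BJ)/def2-SVP in the gas phase, with geometries and harmonic frequencies of that level; in this class one molecule passes through the saddle point. Vibrations keep half a quantum each even at absolute zero: the zero-point energy; its change on the way to the saddle point goes into the barrier. 16.2 kcal/mol in electronic energy, 14.8 kcal/mol with zero-point energy: a correction of -1.4 kcal/mol. Over 606 counted reactions of the class: a median of -1.7 kcal/mol, -1.9 kcal/mol to -1.5 kcal/mol for four in five. Taking 1.7 kcal/mol off the electronic barrier of each of these reactions gave the one with zero-point energy to within 0.2 kcal/mol in at least four cases in five: the margin to keep. For this reaction the median correction gives 14.5 kcal/mol, the computed barrier 14.8 kcal/mol: a gap of 0.3 kcal/mol, outside the margin.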